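How high is the barrier of this step, and where do the moving hydrogens stand at the transition state?

Let us begin with what the forecaster had. It saw the structures, the bonds that change, the level, the medium and the question asked, and it saw no number from the calculation. The step it looked at is this: `N[C@H](C(N[C@H](C(=O)O)C[NH2+:4][C@@:5](Oc1ccccc1)([O-:7])OC(C)(C)C)=O)CCN.[nH:1]1[c:11](=[O:8])cccc1>>[NH:4]([C@:5]([OH:7])(Oc1ccccc1)OC(C)(C)C)C[C@H](NC(=O)[C@@H](N)CCN)C(O)=O.c1c[c:11]([n:1]cc1)[OH:8]`

Read the labels slowly. On the left, C5 carries a tert-butoxy group, a phenoxy group, N4 and O7. O7 bears a formal negative charge, N4 bears a formal positive charge, and H4 is one of the hydrogens on N4. The pyridone has H1 on N1 and O8 on C11. On the right, O7 carries the former H1, O8 carries the former H4, and N1 carries no hydrogen. Two bonds form, O7-H1 and H4-O8. Two bonds break, N4-H4 and N1-H1. In kind, the step is a proton relay by way of 2-pyridone that turns a zwitterionic tetrahedral adduct into the neutral one.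

Now the reasoning made from those structures alone. The forecaster reasoned that charge separation between N4 and O7 would be very costly in the gas phase. The forecaster expected the alkoxide at O7 to be an extremely strong base. The ammonium at N4 was expected to be unusually acidic. With such a base and such an acid, the barrier should come mainly from reorganising the heavy atoms and compressing the contacts. The forecaster argued that the basicity of O7 would make the transfer of H1 from N1 run ahead. Growing negative charge on O8 should then pull H4 from N4. The forecaster pictured H1 as mostly delivered to O7 at the saddle point. H4 should sit closer to N4 or be roughly shared, in close contact with O8.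

Now to the calculation. A neural network potential named OrbMol v2 supplied energies and coordinates. The scale is gas-phase electronic energy, from the minimum at the start of the path; at the start of the path the molecules form one complex.

The calculation arrives at a barrier of 5.5 kcal/mol. The blind forecast of 3.0 kcal/mol for the barrier came out 2.5 kcal/mol too low. For the whole step it places a reaction energy of -3.1 kcal/mol from one end of the path to the other, with the products together as one complex. One conformer and arrangement of the partners was followed, and a lower one may exist.

Take the two bonds that break. The structure carries N1-H1 at 1.05 Å at the reactant end of the path and N4-H4 measuring 1.04 Å at the reactant end. The next picture has N1-H1 at 1.35 Å at the saddle point and N4-H4 measuring 1.10 Å at the saddle. Wiberg bond orders come from GFN2-xTB. The breaking bonds show an N1-H1 bond order of 0.36 in the transition state and an N4-H4 bond order of 0.70. Two further bonds change in computed order, C5-O7 and O8-C11. They show a C5-O7 bond order of 1.13 and an O8-C11 bond order of 1.38.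

The forming bonds come next. The product of the step has O7-H1 measuring 0.99 Å at the path's product end. Beside that stand an O7-H1 bond order of 0.51 at the saddle point and O7-H1 measuring 1.15 Å at the saddle. The forecast of 1.15 Å for O7-H1 was right to the printed digit.

The hydroxypyridine has H4-O8 of length 0.99 Å in the path's last minimum. For the other forming bond the calculation holds an H4-O8 bond order of 0.18 at the saddle and H4-O8 measuring 1.51 Å at the saddle point. The guess of 1.40 Å for H4-O8 lay 0.11 Å too short. The potential was fitted to ωB97M-V with def2-TZVPD. To match DFT on similar steps, the energy of the saddle point was lowered by three tenths of a kcal/mol. Zero-point energy is not part of the electronic energies, and a hydrogen moves in this step.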